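`C[S:3]CC1CC1.C=CC[CH2:7][Cl:8]`

S3 is a sulfide sulfur between two carbon groups, a methyl group and a cyclopropylmethyl group, and the three-membered ring stands one carbon away from S3. C7 is a methylene carbon that carries the chlorine Cl8 at one end of a four-carbon chain. The double bond at the other end of that chain is separated from C7 by one further methylene carbon.

The step as drawn is `C[S:3]CC1CC1.C=CC[CH2:7][Cl:8]>>C=CC[CH2:7][S@@+:3](C)CC1CC1.[Cl-:8]`. S3-C7 forms and C7-Cl8 breaks, and the sulfur ends up with three carbon groups and a positive charge, beside a free chloride. The step drawn here, read from left to right, is a bimolecular alkylation of a sulfide by an alkyl halide to a sulfonium salt.

The forecaster pictured S3 attacking C7 from the side opposite Cl8. It judged that neither the double bond nor the cyclopropane ring would assist. The forecaster judged that a soft neutral sulfur and a decent leaving group on a primary carbon would set the height of the barrier, and it guessed a value for that height. The forecaster reasoned that the sulfur would have to approach through the umbrella inversion at C7. It expected C7-Cl8 to change before S3-C7. The forecaster thought that a large soft sulfur and a charge being created would place the transition state past the midpoint. It expected a late transition state with the carbon-chlorine bond lengthened while the sulfur-carbon bond would still be long. It also expected a path in one stage with no hidden intermediate.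

What follows is electronic energy at B3LYP-D3(BJ)/ma-def2-SVP (with p functions on hydrogen) in a conductor-like polarizable continuum model of acetonitrile wherever nothing else is named, with each barrier counted from the complex of the two partners; the geometries were optimised in that medium too. Bond orders are Wiberg bond orders in the IAO basis. Along the path, the atoms to watch are S3, C7 and Cl8: 2% into the stretch of the path in which the bonds change, the electronic energy at B3LYP-D3(BJ)/ma-def2-SVP (with p functions on hydrogen) in a conductor-like polarizable continuum model of acetonitrile stands at 6.3 kcal/mol above the complex of the two partners; S3-C7 is 2.96 Å long (bond order 0.04), C7-Cl8 is 1.94 Å long (0.87).

Where on the path does the transition state lie? The transition state comes at 45% of the stretch of the path in which the bonds change. The blind forecast that the transition state would be late does not hold: judged by how far the bond changes have come at the transition state, 46% on average (under 40% early, over 60% late), the transition state is central; the per cent of the stretch says where it lies on the way, which is another measure.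

How high is the barrier? The calculation returns a barrier in electronic energy above the complex of the two partners at ωB97M-V/def2-TZVP//B3LYP-D3(BJ)/ma-def2-SVP (with p functions on hydrogen) in a conductor-like polarizable continuum model of acetonitrile that comes to 24.1 kcal/mol. Beside it stands a barrier in electronic energy above the complex of the two partners at B3LYP-D3(BJ)/ma-def2-SVP (with p functions on hydrogen) in a conductor-like polarizable continuum model of acetonitrile that comes to 16.3 kcal/mol. The blind forecast of 23.0 kcal/mol for the barrier in electronic energy above the complex of the two partners at B3LYP-D3(BJ)/ma-def2-SVP (with p functions on hydrogen) in a conductor-like polarizable continuum model of acetonitrile was 6.7 kcal/mol too high.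

Where on the stretch does each bond reach the middle of its change? S3-C7 reaches half of its change at 55% of the stretch of the path in which the bonds change, and C7-Cl8 reaches half of its change at 41% of that stretch. As to the sequence of the two bonds, the blind forecast that C7-Cl8 would change before S3-C7 along the path has the numbers leaning in its favour: they put C7-Cl8 ahead, though not by enough on every measure for a firm call.

How many stages does the path run in? The forecast that the path would run in one stage holds: along the path the bonds change in one stage.

Then come S3-C7 and C7-Cl8 once more: 77% into the stretch of the path in which the bonds change, the electronic energy at B3LYP-D3(BJ)/ma-def2-SVP (with p functions on hydrogen) in a conductor-like polarizable continuum model of acetonitrile stands at 9.3 kcal/mol above the complex of the two partners; S3-C7 is 2.22 Å long (bond order 0.72), C7-Cl8 is 2.71 Å long (0.12).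

At 77% of that stretch the path is not yet at its end: the energy there lies 19.7 kcal/mol above the minimum at the product end of the path. The calculation gives a reaction energy in electronic energy between the minima at the two ends of the path at B3LYP-D3(BJ)/ma-def2-SVP (with p functions on hydrogen) in a conductor-like polarizable continuum model of acetonitrile that comes to -10.4 kcal/mol.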